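Look at what sits on the reacting atoms as drawn: `Clc1cccc(-c2cc[n:9]cc2)c1.C[C:5](=[O:6])[O:3][OH:2]>>Clc1cccc(-c2cc[n+:9]([O-:2])cc2)c1.C[C:5]([OH:6])=[O:3]`. The step drawn here, read from left to right, is an oxidation of a pyridine at nitrogen to its N-oxide by a peracid. What do you see on the left? N9 is the ring nitrogen of a pyridine, bonded to two ring carbons that each carry a hydrogen, and it bears no substituent of its own. Where is the other ring? It hangs on the carbon para to N9, and it is a phenyl ring with a chlorine meta to the bond between the two rings. The partner, `C[C:5](=[O:6])[O:3][OH:2]`, is peracetic acid. Its chain runs from a methyl group to C5, which holds O6 by a double bond and O3 by a single bond; O3 is bonded to O2, and O2 carries H2. Which bonds must change? O2 passes from O3 to N9, so N9-O2 forms and O2-O3 breaks. H2 passes from O2 to O6, so H2-O6 forms and O2-H2 breaks. What does the right side show? In `[O-:2][n+:9]1ccc(-c2cccc(Cl)c2)cc1`, N9 carries a formal plus charge and O2 a formal minus charge. In the acetic acid beside it, `C[C:5](=[O:3])[OH:6]`, O3-C5 rises to a double bond, C5-O6 drops to a single bond, and O6 carries the former H2. Nothing was optimised in a solvent model: the gas-phase geometries are kept, and the energy in such a model is computed on them as they are; the zero of every barrier is the separated molecules; every barrier here is an electronic energy at B3LYP-D3(BJ)/def2-SVP. From a conductor-like polarizable continuum model of acetonitrile to the SMD (solvation model based on density) continuum model of acetonitrile this step's barrier goes from 7.4 kcal/mol to 8.7 kcal/mol: a change of +1.3 kcal/mol. Among the steps counted for the class, 55 in all, the shift of the barrier has +1.4 kcal/mol as its median and +0.9 kcal/mol to +1.7 kcal/mol as the span of eight in ten; this step is one of the counted; it lies within that span. Should a further step of the class come up, to get the barrier in the SMD model of acetonitrile, add 1.4 kcal/mol to the one in the conductor-like model of acetonitrile; the margin on that is 0.5 kcal/mol, the farthest that the span runs from its median; no error of a continuum model is in that margin, only the spread of the shift. Worked through for this step, 7.4 kcal/mol plus 1.4 kcal/mol equals 8.8 kcal/mol, and the calculation in the SMD model of acetonitrile has 8.7 kcal/mol, a distance of 0.1 kcal/mol, inside the margin; without the 1.4 kcal/mol of the rule the gap is 1.3 kcal/mol.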